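Two dienes, `CC/[CH:4]=[CH:3]/[CH:1]=[CH2:2]` with an ethyl group on C4 and `COC/[CH:4]=[CH:3]/[CH:1]=[CH2:2]` with a methoxymethyl group on C4, meet one partner, `CO/[CH:6]=[CH:8]/C#N`, which carries a methoxy group on C6 and a cyano group on C8. The ethyl member runs as `CC/[CH:4]=[CH:3]/[CH:1]=[CH2:2].CO/[CH:6]=[CH:8]/C#N>>CC[C@H:4]1[CH:3]=[CH:1][CH2:2][C@@H:6](OC)[C@@H:8]1C#N`, and the methoxymethyl member runs as `COC/[CH:4]=[CH:3]/[CH:1]=[CH2:2].CO/[CH:6]=[CH:8]/C#N>>COC[C@H:4]1[CH:3]=[CH:1][CH2:2][C@@H:6](OC)[C@@H:8]1C#N`. Two bonds form, C2-C6 and C4-C8, and a ring of six carbon atoms closes. C1-C3 rises to a double bond, while C2-C1, C3-C4 and C6-C8 each drop to a single bond. C2 is a methylene end with no substituent. Both varied groups reach C4 through a methylene carbon; beyond it the ethyl group ends in a methyl group, and the methoxymethyl group continues through an oxygen atom to a methyl group. The varied group stands on an atom that gains a bond, and its oxygen atom lies two bonds from C4.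

Does this exchange reach the barrier? Does it touch C4-C8, the new bond at the substituted carbon, or C2-C6 at the other end? What charge does C4 carry, and where does each step end?

Energies are given in electronic energy at ωB97M-V/def2-TZVP//B3LYP-D3(BJ)/def2-SVP in the gas phase and a barrier is counted from the separated molecules, unless something else is named. In the calculation, from the ethyl member to the methoxymethyl member the barrier in electronic energy above the separated molecules at ωB97M-V/def2-TZVP//B3LYP-D3(BJ)/def2-SVP in the gas phase goes down by 1.8 kcal/mol, from 24.8 kcal/mol to 23.0 kcal/mol.

For each member the optimised saddle point is exo, and the reacting atoms form a ring of six atoms. By bond order is meant the Wiberg bond order in the IAO basis, by charge the IAO charge, at B3LYP-D3(BJ)/def2-SVP. The position of the group points to the bonds: C4-C8 closes at the carbon that bears it, with the cyano group on C8, while C2-C6 joins the methylene end to the carbon with the methoxy group. Which of the two has come further? At the transition state of the ethyl member, C4-C8 is less advanced than C2-C6. Set side by side, the two members are about the same in the share of its change in bond order that C2-C6 has made, the share of its change in bond order that C4-C8 has made, the charge on C2, the charge on C6 and the charge on C8, all at the transition state. C4 stands outside that list. The calculation places -0.07 e on C4 at the transition state of the ethyl member and -0.09 e on C4 at the transition state of the methoxymethyl member.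

At the end of the path, the reaction energy in electronic energy between the separate, relaxed molecules of the two sides at ωB97M-V/def2-TZVP//B3LYP-D3(BJ)/def2-SVP in the gas phase for the ethyl member, -40.0 kcal/mol, is higher than that for the methoxymethyl member, -42.0 kcal/mol. Returning to the barrier, the barrier in electronic energy above the separated molecules at B3LYP-D3(BJ)/def2-SVP in the gas phase for the ethyl member, 19.1 kcal/mol, is higher than that for the methoxymethyl member, 16.8 kcal/mol.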